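Which groups sit on or next to the reacting atoms? The step as drawn is `C[C:5](=O)[N:4](C)/[C:2](C)=[N:1]/c1ccccc1Cl>>C[C:5](=O)[N:1](c1ccccc1Cl)/[C:2](C)=[N:4]/C`. The step drawn here, read from left to right, is a 1,3-shift of an acyl group between the two nitrogens of an amidine.

What does each nitrogen carry in the reactant? N4 bears three groups: a methyl group, the acetyl group through its carbonyl carbon C5, and the amidine carbon C2. N1 is doubly bonded to C2 and singly bonded to a phenyl ring. That ring has a chlorine on the carbon next to the one bonded to N1. C2 carries a methyl group of its own. N1 and N4 are both bonded to C2, so one atom stands between them.

Which bonds change? C5-N1 forms and C5-N4 breaks: C5 passes from N4 to N1. Within the amidine, N4-C2 rises to a double bond and C2-N1 drops to a single bond.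

What does the product look like? In `C/[N:4]=[C:2](\C)[N:1]([C:5](C)=O)c1ccccc1Cl`, N1 bears three groups: the chlorophenyl ring, the acetyl group through C5, and C2. N4 bears its methyl group and is doubly bonded to C2. The acetyl group now stands on the nitrogen that holds the ring.

Barriers are told in electronic energy, at B3LYP-D3(BJ)/def2-SVP; every structure stays as optimised in the gas phase; a solvent model changes the energy alone; as its zero a barrier has the reactant at its lowest located minimum. For this step a barrier of 31.1 kcal/mol in the gas phase stands beside one of 30.1 kcal/mol in a conductor-like polarizable continuum model of toluene, and the shift is -1.0 kcal/mol. With 86 steps of this class counted, the shifts centre on a median of -1.1 kcal/mol, with eight of ten inside -2.0 kcal/mol to -0.4 kcal/mol; this step is one of the counted; it lies within that span. For a further step that belongs to this class, take 1.1 kcal/mol off the value in the gas phase, and the result estimates that step's barrier in the conductor-like model of toluene, plus or minus 0.9 kcal/mol, the span's greatest distance from the median; the margin is on the shift alone, not on how true the continuum model is; more than half of the median shift is margin here (0.9 kcal/mol of 1.1 kcal/mol): the direction carries to a further step, the size much less so. Worked through for this step, 31.1 kcal/mol less 1.1 kcal/mol equals 30.0 kcal/mol; the calculation in the conductor-like model of toluene gives 30.1 kcal/mol, and that leaves 0.1 kcal/mol, inside the margin; without the 1.1 kcal/mol of the rule the gap is 1.0 kcal/mol.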